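Notes to self on one step, reading the drawing before touching any numbers.

One molecule is `COC(=O)[N-:9][N+:1](C)=[CH2:2]`. N9 carries the negative formal charge and a methoxycarbonyl group. N1 carries the positive formal charge, a methyl group and the double bond to C2, and C2 is a bare methylene end. The other molecule is `CO[C:6](C)=[CH2:3]`. C6 carries a methoxy group and a methyl group, while C3 is a bare methylene end, so all the substituents of the alkene stand on C6 and none on C3.

Side by side, the step as drawn is `COC(=O)[N-:9][N+:1](C)=[CH2:2].CO[C:6](C)=[CH2:3]>>COC(=O)[N:9]1[N:1](C)[CH2:2][C@:6](C)(OC)[CH2:3]1`. The step drawn here, read from left to right, is a 1,3-dipolar cycloaddition of an azomethine imine to an alkene.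

Reading across the arrow, C2 ends up bonded to C6 and C3 ends up bonded to N9. Two bonds form, C2-C6 and N9-C3. C2-N1 drops to a single bond, and C6-C3 drops to a single bond. The two nitrogens stay bonded to each other, the methoxycarbonyl group stays on N9, and the methyl group stays on N1. The new ring runs N9, N1, C2, C6, C3 and back to N9. In the product as drawn the ring has five atoms and both formal charges are gone. The transition state has the endo shape. Endo and exo go by the alkene's methyl group here, and not by its ether group.

Before any energy: what follows is electronic energy at B3LYP-D3(BJ)/def2-SVP in the gas phase, with each barrier counted from the complex of the two partners, wherever nothing else is named. Also, by bond order is meant the Wiberg bond order in the IAO basis. Along the path the bonds change in one stage.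

How far apart are C2 and C6, and N9 and C3, near the start of the stretch, and what is the energy there? 1% of the way along the stretch of the path in which the bonds change, the electronic energy at B3LYP-D3(BJ)/def2-SVP in the gas phase lies 8.8 kcal/mol above the complex of the two partners; C2-C6 measures 2.75 Å (bond order 0.05), N9-C3 measures 2.59 Å (0.05).

Where does the transition state lie on that stretch? The transition state comes at 45% of the stretch of the path in which the bonds change.

By bond order, how far have the two forming bonds come at that transition state? The two forming bonds have made 36% of their change in bond order at the transition state, on average: by that measure (under 40% early, over 60% late) it is early; where it lies on the way, in per cent of the stretch, is another measure.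

And how high is it? The computed climb comes out as an 18.4 kcal/mol barrier in electronic energy above the complex of the two partners at B3LYP-D3(BJ)/def2-SVP in the gas phase, beside a 22.1 kcal/mol barrier in electronic energy above the complex of the two partners at ωB97M-V/def2-TZVP//B3LYP-D3(BJ)/def2-SVP in the gas phase.

Where do C2-C6 and N9-C3 stand when the stretch closes? 100% of the way along the stretch of the path in which the bonds change, the electronic energy at B3LYP-D3(BJ)/def2-SVP in the gas phase lies 19.9 kcal/mol below the complex of the two partners; C2-C6 measures 1.59 Å (bond order 0.93), N9-C3 measures 1.58 Å (0.92). The point at 100% of that stretch is not the path's end: its energy stands 13.9 kcal/mol above the minimum at the product end of the path. The step has a -33.8 kcal/mol reaction energy in electronic energy between the minima at the two ends of the path at B3LYP-D3(BJ)/def2-SVP in the gas phase.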